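In `Cl[C:3]1=[CH:6][CH:7]=[CH:1]C1` a five-membered ring holds four neighbouring carbons, C3, C6, C7 and C1, that carry two double bonds as drawn; chlorine sits on the terminal atom C3, while C1 bears only hydrogen. In `CNC(=O)[CH:9]=[CH2:8]` the alkene carbon C9 is attached to the carbonyl carbon of an N-methyl amide group, and C8 is a methylene end. The product `CNC(=O)[C@H:9]1[C@H:1]2C[C@:3](Cl)([CH:6]=[CH:7]2)[CH2:8]1` shows what must happen. C3-C8 forms and C1-C9 forms, C6-C7 rises to a double bond, and C3-C6, C7-C1 and C8-C9 each drop to a single bond. The reacting atoms form a ring of six atoms at the transition state, which is exo, with the amide s-cis.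

The forecaster reasoned that a cyclic diene with an amide-bearing alkene should react readily. It reasoned that the exo path would forgo a small stabilisation open to an endo amide, and that the chlorine on C3 should push the barrier up slightly. For the reaction energy, the forecaster argued that two pi bonds would be traded for two sigma bonds. It thought that the bridged product and the lost conjugation between amide and alkene would take back a part of the release.

A convention is needed before any energy appears: energies are given in electronic energy at ωB97M-V/def2-TZVP//B3LYP-D3(BJ)/def2-SVP in the gas phase, unless something else is named, and a barrier is counted from the separated molecules. For the saddle point the calculation gives a barrier of 13.6 kcal/mol in electronic energy above the separated molecules at ωB97M-V/def2-TZVP//B3LYP-D3(BJ)/def2-SVP in the gas phase. The blind forecast of 19.0 kcal/mol for the barrier in electronic energy above the separated molecules at ωB97M-V/def2-TZVP//B3LYP-D3(BJ)/def2-SVP in the gas phase came out 5.4 kcal/mol too high. The product side lies at a -32.5 kcal/mol reaction energy in electronic energy between the separate, relaxed molecules of the two sides at ωB97M-V/def2-TZVP//B3LYP-D3(BJ)/def2-SVP in the gas phase. On that quantity, the blind forecast of -34.0 kcal/mol for the reaction energy in electronic energy between the separate, relaxed molecules of the two sides at ωB97M-V/def2-TZVP//B3LYP-D3(BJ)/def2-SVP in the gas phase came out 1.5 kcal/mol too low, which counts as a hit.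

The same saddle point carries other numbers once the kind of energy changes. With vibrational zero-point terms included one finds a barrier of 15.5 kcal/mol in electronic energy with zero-point energy above the separated molecules at ωB97M-V/def2-TZVP//B3LYP-D3(BJ)/def2-SVP in the gas phase. Thermal terms lead to a barrier of 14.7 kcal/mol in enthalpy above the separated molecules at ωB97M-V/def2-TZVP//B3LYP-D3(BJ)/def2-SVP in the gas phase. The next kind is a barrier of 29.1 kcal/mol in free energy (harmonic, 1 atm) above the separated molecules at ωB97M-V/def2-TZVP//B3LYP-D3(BJ)/def2-SVP in the gas phase. Another treatment of the soft vibrations yields a barrier of 29.5 kcal/mol in free energy (low modes after Grimme, 1 atm) above the separated molecules at ωB97M-V/def2-TZVP//B3LYP-D3(BJ)/def2-SVP in the gas phase. The standard state of a free energy for dissolved species is a fixed reference concentration of one mole per litre for every species, in place of a reference pressure. In that state the harmonic value is a barrier of 27.2 kcal/mol in free energy (harmonic, 1 M) above the separated molecules at ωB97M-V/def2-TZVP//B3LYP-D3(BJ)/def2-SVP in the gas phase.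

The level of theory remains to be varied: on the geometries optimised at B3LYP-D3(BJ)/def2-SVP, the saddle point's and those of the minima on both sides, the barrier in electronic energy above the separated molecules in the gas phase comes to 7.5 kcal/mol at B3LYP-D3(BJ)/def2-SVP, 11.0 kcal/mol at M06-2X/6-311+G(d,p), 9.5 kcal/mol at M06-2X/6-31G(d), 11.8 kcal/mol at ωB97X-D/def2-SVP and 13.6 kcal/mol at ωB97M-V/def2-TZVP.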